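As drawn in `C/[N:1]=[CH:9]/[CH-:6][N+:8]#[C:2]c1ccc(C(F)(F)F)cc1>>C[n:1]1[cH:9][cH:6][n:8][c:2]1-c1ccc(C(F)(F)F)cc1`, a methyl group sits on N1, and a phenyl ring with a trifluoromethyl group para to its point of attachment sits on C2. The step drawn here, read from left to right, is a ring closure of a C-imidoyl nitrile ylide to an imidazole. The reactant is an open chain of five heavy atoms in the sequence N1, C9, C6, N8, C2, with a formal negative charge on C6 and a formal positive charge on N8. At the ends of this chain, N1 is doubly bonded to C9 and C2 is triply bonded to N8. The two carbons C9 and C6 each bear one hydrogen. The product is a five-membered ring of the same five atoms and carries no formal charges. Reactant and product are isomers, with one molecule on each side. The one new bond is C2-N1, which joins the two ends of the chain and closes the ring. No bond breaks. In the product, the methyl group on N1 and the phenyl ring on C2 stand on adjacent ring atoms. Reading the product in one Kekulé form, C9-N1 drops to a single bond and C6-C9 rises to a double bond. C2-N8 is a double bond in that form. The formal charges on C6 and N8 are gone on the product side. Energies, geometries and harmonic frequencies alike come from B3LYP-D3(BJ)/def2-SVP, gas phase; the class is one in which one molecule becomes another; the two reaction energies told here are taken between the reactant and the product, each at its lowest located minimum, as the product side's energy less the reactant side's; free energies are for ideal gases at 298.15 K, each species at 1 atm; the entropy term of a correction is minus that temperature times the change of entropy, so a loss of entropy gives it a plus sign. The electronic reaction energy of this step, -58.7 kcal/mol, becomes -54.2 kcal/mol in free energy: the correction amounts to +4.5 kcal/mol. The correction splits into +2.2 kcal/mol from zero-point energy and thermal enthalpy and +2.3 kcal/mol from the entropy term. Whatever the class, over 17,607 computed steps in which one molecule becomes another, the largest with 26 non-hydrogen atoms, the corrections have +0.1 kcal/mol as their median, and four in five of them lie from -1.6 kcal/mol to +3.1 kcal/mol; a step of an unknown class can go by the rule by the count of molecules: its electronic reaction energy alone, with a margin of 3.0 kcal/mol. Counting this class alone, 77 steps give a median correction of +4.9 kcal/mol, four in five between +3.8 kcal/mol and +5.8 kcal/mol; the step told here stands inside that range. To estimate the reaction energy in free energy of a further step of this class, add 4.9 kcal/mol to its electronic reaction energy and allow a margin of 1.1 kcal/mol, and at least four in five of the counted corrections lie that near the median; such a margin covers the correction alone and says nothing of how accurate either reaction energy is. Here the rule by the count of molecules leaves -58.7 kcal/mol as it stands, and the calculation gives -54.2 kcal/mol: a gap of 4.5 kcal/mol, outside that rule's margin of 3.0 kcal/mol. The class's rule on this step: -58.7 kcal/mol plus 4.9 kcal/mol gives -53.8 kcal/mol, which lies 0.4 kcal/mol from the computed -54.2 kcal/mol, inside the class's margin of 1.1 kcal/mol; on this step the class's rule is the closer of the two. B3LYP-D3(BJ)/def2-SVP puts this step's electronic reaction energy too high: on the same geometries ωB97M-V/def2-TZVP gives -66.6 kcal/mol.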